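A: `C1N=[CH:1][O:9][CH2:13][C@@H:7]1[OH:2]` starts the first reaction, and `C[c:11]1[c:12](C)[c:6](C)[nH][c:3]1N` starts the second reaction.
B: Describe the ring that holds O9.
A: It is a six-membered ring with two heteroatoms. Going round, one meets an unlabelled methylene carbon, a nitrogen, C1, O9, C13 and C7. The nitrogen is double-bonded to C1, and C1 is single-bonded to O9. C13 is a methylene carbon, and H13 is one of its two hydrogens. C7 is a stereocentre and carries the hydroxyl group, whose oxygen is O2.
B: Now the ring that holds C3.
A: It is a pyrrole, a five-membered ring of four carbons and one nitrogen. The nitrogen bears a hydrogen and stands between C3 and C6. C3 carries an amino group. C11, C12 and C6 carry one methyl group each. No ring carbon has a hydrogen of its own.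
B: Show where the hydroxyl group on C7 goes.
A: The product is `C(/N=[CH:1]\[OH:2])[CH2:7][CH:13]=[O:9]`. O2-C7 breaks and O2-C1 forms: the hydroxyl group leaves C7 and ends on C1. O9-C1 breaks, and the ring is open. C13-H13 breaks and C7-H13 forms: the hydrogen passes to the neighbouring carbon. C13-O9 rises to a double bond. Two bonds form and three break.
B: Name the groups at C13 and at C1 in the chain.
A: C13 and O9 are now an aldehyde group. C1 is still double-bonded to the nitrogen and bears the hydroxyl group in place of the ring oxygen. C7 has turned into a methylene carbon and has ceased to be a stereocentre. The chain runs from the aldehyde group through C7 and the unlabelled methylene carbon to the nitrogen. A carbonyl group is there at the end that was absent at the start.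
B: Turn to the pyrrole and to C3-C6, the bond that forms there.
A: The product is `C[C:11]1=[C:12](C)[C:6]2(C)N[C:3]12N`. C3-C6 forms between the two carbons that flank the nitrogen. C3-C11 drops to a single bond, C6-C12 drops to a single bond, and C11-C12 rises to a double bond. One bond forms and none breaks. The new bond divides the old ring in two. On one side lies a three-membered ring of two carbons and the nitrogen, on the other a four-membered ring of four carbons with one double bond in it. The amino group stays on C3, and each methyl group stays on its carbon.
B: Compare the fate of the hydroxyl group with the amino group's.
A: The hydroxyl group changes its carbon; the amino group keeps its own. The first reaction turns a ring into a chain, and the second reaction turns one ring into two fused rings. Oxygen atoms take part in the first reaction, while the second reaction has none in the molecule. The two are alike in that each starts from a single ring with a nitrogen in it, and each product has the atoms of its starting molecule. Ring size, substituents and the number of changing bonds differ too. On the hydrogen and on the count of molecules, in the first reaction a hydrogen is among the atoms whose bonds form or break, in the second reaction none is; both start from one molecule and end as one.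
A: The level is ωB97M-V/def2-TZVP on geometries from B3LYP-D3(BJ)/def2-SVP in the gas phase throughout; each barrier is counted from the minimum at the reactant end of the path. Temperature 298.15 K; zero-point and thermal terms from a frequency calculation at B3LYP-D3(BJ)/def2-SVP. For the first reaction, in kcal/mol: 94.7 in electronic energy, 90.1 with zero-point energy, 90.1 as an enthalpy, 90.0 as a free energy (harmonic, 1 atm), 90.1 as a free energy (low modes after Grimme, 1 M). The barrier of the second reaction, kind by kind, in kcal/mol: 92.3 (electronic energy), 89.7 (with zero-point energy), 89.3 (enthalpy), 90.5 (free energy, harmonic, 1 atm), 90.4 (free energy, low modes after Grimme, 1 M). A move of the standard state from 1 atm to 1 M changes neither free-energy barrier: one species goes in and one saddle point comes out in each reaction. What is left of the last step once the standard state is set aside, about 0.0 in the first reaction and about -0.1 kcal/mol in the second, is the low modes' treatment after Grimme.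
B: Set the ring opening beside the pyrrole's new bond.
A: In the calculation, for the opened ring and the bridged ring, the first reaction's barrier is the higher by 2.4 kcal/mol in electronic energy; in free energy (low modes after Grimme, 1 M) no more than 1.0 kcal/mol lies between the two. Next to the hydrogen shift and the carbon-carbon closure, adding zero-point energy moves the first reaction's barrier by -4.6 and the second reaction's by -2.6 kcal/mol: the first reaction's step is the lower by 2.0 kcal/mol.
B: Count the bonds to hydrogen off both starting rings.
A: The ring with the hydroxyl group has two on each methylene carbon, one on each of the other two carbons and one on the oxygen. Methyl groups, the amino group and the ring nitrogen supply those of the pyrrole; the first reaction has seven modes above 2,500 cm-1 in the reactant and six at the saddle point; the second has twelve and twelve; in both the first count equals the number of bonds to hydrogen atoms. C13-H13 breaks in the ring with the hydroxyl group, and of the two zero-point steps the modes above 2,500 cm-1 give -4.9 in the first reaction and -0.7 kcal/mol in the second, 4.2 kcal/mol apart, the lower in the first reaction; all other modes together give +0.3 in the first and -1.9 kcal/mol in the second. As in 79 of 100 pairs of this kind, the reaction with a hydrogen among the atoms whose bonds form or break has the lower zero-point step. The modes above 2,500 cm-1 are the stretches of the bonds to hydrogen; in the first reaction the hydrogen whose bond breaks has no such stretch at the saddle point, and that stretch's zero-point energy comes off the barrier.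
B: H13 goes from C13 to C7, from one carbon to its neighbour.
A: Among the 830 reactions from one molecule, where a hydrogen goes from carbon to carbon, the zero-point step has a median of -3.7 and its first and last tenth at -5.2 and -2.7 kcal/mol: the first reaction's, -4.6 kcal/mol, lies between these two tenths. For the pyrrole, where C3-C6 forms, the second reaction's zero-point step, -2.6 kcal/mol, lies between the first and the last tenth of the 5,257 reactions from one molecule with no hydrogen among the atoms whose bonds form or break: median -1.9, first and last tenth -3.3 and -0.8 kcal/mol.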